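Student: How high is the barrier of `C/[N:7]=[C:8](\C(F)(F)F)[O:2][c:3]1ccc(C=O)cc1>>C[N:7]([C:8](C(F)(F)F)=[O:2])[c:3]1ccc(C=O)cc1`, and how much does that number depend on the level of theory?

Tutor: Let us begin with the bonds, one at a time. C3-N7 is the new bond, and C3-O2 breaks, so the ring bearing the aldehyde group passes from oxygen to nitrogen. O2-C8 rises to a double bond, and C8-N7 drops to a single bond. The methyl group stays on N7 and the trifluoromethyl group stays on C8.

As drawn, from left to right, this step is a Chapman rearrangement.

Keep one thing in mind for every number that comes: the saddle point and the minima on both sides were optimised at B3LYP-D3(BJ)/def2-SVP, and each other level is a single point on those geometries. Two questions are open now. How high is the saddle point above the reactant at the geometry's own level? And what does each of the other levels give for that same saddle point?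

Barriers are counted from the reactant at its lowest located minimum; unless something else is named they are given in electronic energy, in the gas phase, at B3LYP-D3(BJ)/def2-SVP. For the climb to the saddle point, the calculation gives a barrier of 41.2 kcal/mol in electronic energy above the reactant at its lowest located minimum at B3LYP-D3(BJ)/def2-SVP in the gas phase. The step as a whole comes with a -20.3 kcal/mol reaction energy in electronic energy between the separate, relaxed molecules of the two sides at B3LYP-D3(BJ)/def2-SVP in the gas phase.

Now we go through the other levels, one functional after another, and within a functional one basis set after another. We start with B3LYP-D3(BJ)/def2-TZVP, which keeps the geometry's own functional and changes the basis set. This single point yields a barrier of 39.7 kcal/mol in electronic energy above the reactant at its lowest located minimum at B3LYP-D3(BJ)/def2-TZVP//B3LYP-D3(BJ)/def2-SVP in the gas phase. For the step as a whole it yields a -19.7 kcal/mol reaction energy in electronic energy between the separate, relaxed molecules of the two sides at B3LYP-D3(BJ)/def2-TZVP//B3LYP-D3(BJ)/def2-SVP in the gas phase. Going from B3LYP-D3(BJ)/def2-SVP to B3LYP-D3(BJ)/def2-TZVP//B3LYP-D3(BJ)/def2-SVP, in electronic energy in the gas phase, lowers the barrier, counted from the reactant at its lowest located minimum, by 1.5 kcal/mol.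

A second functional comes next, with two basis sets. The first of this pair comes out with a barrier of 43.8 kcal/mol in electronic energy above the reactant at its lowest located minimum at M06-2X/6-311+G(d,p)//B3LYP-D3(BJ)/def2-SVP in the gas phase. Its figure for the step as a whole is a -19.9 kcal/mol reaction energy in electronic energy between the separate, relaxed molecules of the two sides at M06-2X/6-311+G(d,p)//B3LYP-D3(BJ)/def2-SVP in the gas phase. Going from B3LYP-D3(BJ)/def2-SVP to M06-2X/6-311+G(d,p)//B3LYP-D3(BJ)/def2-SVP, in electronic energy in the gas phase, raises the barrier, counted from the reactant at its lowest located minimum, by 2.6 kcal/mol.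

Its partner arrives at a barrier of 44.0 kcal/mol in electronic energy above the reactant at its lowest located minimum at M06-2X/def2-TZVP//B3LYP-D3(BJ)/def2-SVP in the gas phase. The step as a whole then carries a -18.5 kcal/mol reaction energy in electronic energy between the separate, relaxed molecules of the two sides at M06-2X/def2-TZVP//B3LYP-D3(BJ)/def2-SVP in the gas phase. Going from B3LYP-D3(BJ)/def2-SVP to M06-2X/def2-TZVP//B3LYP-D3(BJ)/def2-SVP, in electronic energy in the gas phase, raises the barrier, counted from the reactant at its lowest located minimum, by 2.8 kcal/mol.

One more functional remains. This single point supplies a barrier of 40.4 kcal/mol in electronic energy above the reactant at its lowest located minimum at ωB97X-D/def2-TZVP//B3LYP-D3(BJ)/def2-SVP in the gas phase. Over the whole step it supplies a -21.0 kcal/mol reaction energy in electronic energy between the separate, relaxed molecules of the two sides at ωB97X-D/def2-TZVP//B3LYP-D3(BJ)/def2-SVP in the gas phase. Going from B3LYP-D3(BJ)/def2-SVP to ωB97X-D/def2-TZVP//B3LYP-D3(BJ)/def2-SVP, in electronic energy in the gas phase, moves the barrier, counted from the reactant at its lowest located minimum, by 0.8 kcal/mol, which counts as about the same.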